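Let us read the drawing before anything else. The reactant `O=[C:6]1[CH2:9]/[C:3](=C\c2ncco2)[O:8]1` is a four-membered ring made of C6, C9, C3 and O8. C6 carries a carbonyl oxygen outside the ring, C9 is a methylene group, and C3 carries an exocyclic double bond to a carbon that bears the oxazole ring. To reach `O=[C:6]=[O:8]` and `[CH2:9]=[C:3]=Cc1ncco1`, C9-C6 breaks and O8-C3 breaks. Then C9-C3 rises to a double bond, and C6-O8 rises to a double bond.

What would one say from the structures alone? The forecaster reasoned that opening the small ring and releasing carbon dioxide should drive the step. It thought that an allene should be a less comfortable product than an ordinary alkene, and that the product would win hardly any new conjugation. The step was therefore expected to release energy without being deeply exothermic. For the barrier, the forecaster argued that the exocyclic alkene and the oxazole would help to spread developing charge. It expected a hurdle below that of a saturated lactone, though still a real one since two ring bonds would go in one step.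

Now we need a convention: energies are given in electronic energy at ωB97M-V/def2-TZVP//B3LYP-D3(BJ)/def2-SVP in the gas phase, unless something else is named, and a barrier is counted from the reactant at its lowest located minimum. For the climb to the saddle point we write on the board a 56.7 kcal/mol barrier in electronic energy above the reactant at its lowest located minimum at ωB97M-V/def2-TZVP//B3LYP-D3(BJ)/def2-SVP in the gas phase. On the height of the barrier, the blind forecast of 33.0 kcal/mol for the barrier in electronic energy above the reactant at its lowest located minimum at ωB97M-V/def2-TZVP//B3LYP-D3(BJ)/def2-SVP in the gas phase was 23.7 kcal/mol too low. The blind forecast of -14.0 kcal/mol for the reaction energy in electronic energy between the separate, relaxed molecules of the two sides at ωB97M-V/def2-TZVP//B3LYP-D3(BJ)/def2-SVP in the gas phase was 17.5 kcal/mol too low.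

The same saddle point can be quoted in other kinds of energy. With the vibrations added, going from electronic energy to electronic energy with zero-point energy at B3LYP-D3(BJ)/def2-SVP in the gas phase lowers the barrier, counted from the reactant at its lowest located minimum, by 3.2 kcal/mol. One kind further, going from electronic energy to enthalpy at B3LYP-D3(BJ)/def2-SVP in the gas phase lowers the barrier, counted from the reactant at its lowest located minimum, by 2.6 kcal/mol. The calculation then gives a 52.5 kcal/mol barrier in free energy (harmonic, 1 atm) above the reactant at its lowest located minimum at ωB97M-V/def2-TZVP//B3LYP-D3(BJ)/def2-SVP in the gas phase. Treating the soft vibrations differently leaves us with a 52.9 kcal/mol barrier in free energy (low modes after Grimme, 1 atm) above the reactant at its lowest located minimum at ωB97M-V/def2-TZVP//B3LYP-D3(BJ)/def2-SVP in the gas phase.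

From where do we count? Counting along the path itself, we get a 55.6 kcal/mol barrier in electronic energy above the minimum at the reactant end of the path at ωB97M-V/def2-TZVP//B3LYP-D3(BJ)/def2-SVP in the gas phase.

The standard state of a free energy for dissolved species is a reference concentration of one mole per litre for every species, in place of a reference gas pressure. With that choice our board shows a 52.9 kcal/mol barrier in free energy (low modes after Grimme, 1 M) above the reactant at its lowest located minimum at ωB97M-V/def2-TZVP//B3LYP-D3(BJ)/def2-SVP in the gas phase.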